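`F[C:7]F.O=C1CCC[CH:4]=[C:9]1Cl`

Which of the two new bonds to C7 comes first, the one to C4 or the one to C9?

The step as drawn: `F[C:7]F.O=C1CCC[CH:4]=[C:9]1Cl>>O=C1CCC[C@@H:4]2[C:7](F)(F)[C@:9]12Cl`.

The step drawn here, read from left to right, is an addition of a singlet carbene to an alkene (cyclopropanation).

Partner A is `F[C:7]F`, which bears C7, and partner B is `O=C1CCC[CH:4]=[C:9]1Cl`, which bears C4 and C9.

Reading the drawing: the ring of partner B has six atoms. Two bonds form, C7-C4 and C7-C9, and C4, C7 and C9 close a new ring on the old one. C4-C9 drops to a single bond. No bond is lost outright. Now the neighbours, which I need to keep straight. C7 carries the two fluorines. C9 carries the chlorine and is joined to the carbonyl carbon. C4 carries one hydrogen and a ring methylene. The two alkene carbons are therefore unalike. Does that show up in the two new bonds? Do they form in one go, or does an intermediate lie between? Which partner gives electrons? And is the saddle point nearer the start or the end?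

Geometry comes next: how long are the forming bonds at the crossing? The optimised structure has C7-C4 at 1.99 Å and C7-C9 at 2.57 Å at the transition state.

How far has each bond come, and how much of the old double bond is left? The charges are IAO charges and the bond orders are of Wiberg's kind, in the IAO basis, at B3LYP-D3(BJ)/def2-SVP. The calculation finds a bond order of 0.44 for C7-C4 at the transition state, a bond order of 0.27 for C7-C9 and a bond order of 1.41 for C4-C9. C7-C4 has covered 44% of the way to its product bond order, and C7-C9 has covered 28% of the way to its product bond order. Along the path C7-C4 changes before C7-C9. The path has a single stage. On average the two forming bonds stand at 36% of their change in bond order at the transition state, and this is an early transition state.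

Now the electrons: partner B has given up 0.07 e of charge at the transition state, and partner A has taken up 0.07 e of charge at the transition state.

Time for energies. The setting, unless another is named: free energy (harmonic, 1 atm), ωB97M-V/def2-TZVP//B3LYP-D3(BJ)/def2-SVP, the gas phase; a barrier is measured from the complex of the two partners.

The frontier orbitals speak to the same question of who gives: the gap from the HOMO of partner A to the LUMO of partner B at B3LYP-D3(BJ)/def2-SVP, 6.4 eV, is larger than the gap from the HOMO of partner B to the LUMO of partner A at B3LYP-D3(BJ)/def2-SVP, 4.6 eV.

What does it take to bend each partner into shape? The electronic distortion energy of partner B at B3LYP-D3(BJ)/def2-SVP in the gas phase, 6.0 kcal/mol, is larger than that of partner A, 0.6 kcal/mol. Set beside that comes an electronic interaction energy of -5.3 kcal/mol between the two distorted partners at the transition state at B3LYP-D3(BJ)/def2-SVP in the gas phase.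

How high is the climb? The calculation gives a 16.2 kcal/mol barrier at ωB97M-V/def2-TZVP//B3LYP-D3(BJ)/def2-SVP in the gas phase, in free energy (harmonic, 1 atm), above the complex of the two partners.

And where does the step end? The path closes with a reaction energy of -31.4 kcal/mol at ωB97M-V/def2-TZVP//B3LYP-D3(BJ)/def2-SVP in the gas phase, in free energy (harmonic, 1 atm), between the minima at the two ends of the path.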